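`C[C:6]1=[C:5](c2ccccc2F)[CH2:3][S:4](=O)(=O)[CH2:1]1`

The bonds C3-S4, C1-S4, C3-C5, C6-C1 and C5-C6 are the ones that have to change in `C[C:6]1=[C:5](c2ccccc2F)[CH2:3][S:4](=O)(=O)[CH2:1]1>>C[C:6]([C:5](c1ccccc1F)=[CH2:3])=[CH2:1].O=[S:4]=O`. The step drawn here, read from left to right, is a cheletropic loss of sulfur dioxide from a 3-sulfolene to a diene.

The reactant, `C[C:6]1=[C:5](c2ccccc2F)[CH2:3][S:4](=O)(=O)[CH2:1]1`, is a five-membered ring made up of C1, S4, C3, C5 and C6. Walk round it atom by atom. S4 is the sulfone sulfur, carrying two oxygens, and it is bonded to the two methylene carbons C1 and C3. C1 is joined to C6, C3 is joined to C5, and C5 and C6 are linked by the one carbon-carbon double bond of the ring. The products are the diene `C=C(C)C(=C)c1ccccc1F` and sulfur dioxide `O=S=O`.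

Now the bookkeeping. C3-S4 breaks. C1-S4 breaks. Those are the two bonds that break, and both belong to S4, so the sulfur leaves with its two oxygens and takes no carbon with it. The ring is gone at that point, and the four carbons stay behind as an open chain that reads C1, C6, C5, C3. Inside that chain the bonding shifts. C3-C5 rises to a double bond. C6-C1 rises to a double bond. C5-C6 drops to a single bond. The chain therefore ends in a methylene at each side, C1 at one end and C3 at the other.

Next, what the reacting atoms carry. C6 bears a methyl group. C5 bears a fluorophenyl group, with the fluorine on the ring carbon next to the one attached to C5. C1 and C3 carry two hydrogens each and nothing else. So the substituents sit on C5 and C6, the two atoms of the drawn double bond, and none sits on C1 or C3, the two carbons attached to the sulfur. Seen from the sulfur, C1 has the methyl-bearing carbon as its neighbour, and C3 has the carbon with the fluorophenyl group. The methyl group and the fluorophenyl group stay attached in the diene, on the same carbons as in the reactant. Every atom of the reactant is found again in the two products.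

At B3LYP-D3(BJ)/def2-SVP in the gas phase: electronic energies, counted from the minimum at the reactant end of the path; a bond's progress is the share made of its change in Wiberg bond order between the path's two ends. The step has a barrier of 20.2 kcal/mol and a reaction energy of +2.3 kcal/mol. At the saddle point C3-S4 measures 2.15 Å (bond order 0.44) and C1-S4 measures 2.44 Å (bond order 0.29). The 408 steps of its class, computed alike, have a median of 54% for how far the two breaking bonds have come at the saddle point, and eight of ten lie between 50% and 58%; here it is 53% on the mean: this step lies inside that span. Halved at the median of their reaction energies, +1.1 kcal/mol, these steps show a median of 54% at the saddle points of the half with the lower reaction energies and of 55% in the other half: within a point of each other: in this class the two halves do not part; this step is of the half with the higher reaction energies. Three classes, computed alike and ordered by their median reaction energies, each with that median and, behind it, the median of how far the bonds have come at its saddle points: a 1,3-dipolar cycloaddition of a nitrile oxide to an alkyne, 118 steps: -76.2 kcal/mol, 18%; a 1,3-dipolar cycloaddition of a diazo compound to an alkene, 657 steps: -23.3 kcal/mol, 34%; this step's class, 408 steps: +1.1 kcal/mol, 54%. In this step's class the bonds have come within 4 points of the class's median in eight of ten or more of the steps: so much to allow for on a next step of the class. Oxidised sulfur needs a larger basis than def2-SVP. B3LYP-D3(BJ)/def2-SVP puts this step's barrier too low: on the same geometries ωB97M-V/def2-TZVP gives 35.1 kcal/mol. For steps of this kind ωB97M-V/def2-TZVP puts the reaction energy about 13 kcal/mol higher than B3LYP-D3(BJ)/def2-SVP does, which would make it about +15 kcal/mol for this step. At ωB97M-V/def2-TZVP the median reaction energy for this step's class would be about +14 kcal/mol in place of +1.1 kcal/mol. At ωB97M-V/def2-TZVP the median reaction energy for the 1,3-dipolar cycloaddition of a diazo compound to an alkene would be about -31 kcal/mol in place of -23.3 kcal/mol.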